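`FC(F)(F)[C:5](=[CH2:7])/[CH:9]=[CH:2]/CCC/[CH:3]=[CH:4]/C(F)(F)F`

Bonds to make and break: C7-C4 and C2-C3 have to form in `FC(F)(F)[C:5](=[CH2:7])/[CH:9]=[CH:2]/CCC/[CH:3]=[CH:4]/C(F)(F)F>>FC(F)(F)[C:5]1=[CH:9][C@H:2]2CCC[C@H:3]2[C@H:4](C(F)(F)F)[CH2:7]1`, and none breaks. The double bonds get reshuffled as well. C7-C5 drops to a single bond, C9-C2 drops to a single bond, and C4-C3 drops to a single bond, while C5-C9 rises to a double bond.

Reading the reactant: C5 carries a trifluoromethyl group and the methylene end C7, and it is joined to C9. C4 carries another trifluoromethyl group. A chain of three methylene carbons links C2 to C3. In the drawn product, C5, C9, C2, C3, C4 and C7 make a six-membered ring, and C2, C3 and the three methylene carbons make a five-membered ring, the two rings sharing C2-C3. The step drawn here, read from left to right, is an intramolecular Diels-Alder reaction. The saddle point is cis, with the ring fusion at C2-C3.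

The saddle point and the minima on both sides were optimised at B3LYP-D3(BJ)/def2-SVP, and each other level here is a single point on those geometries. Open questions for this one saddle point: how high is the barrier, and how far does that number differ from level to level? And what happens to the reaction energy?

Ground rules for what comes next: barriers are counted from the reactant at its lowest located minimum; unless something else is named they are given in electronic energy, in the gas phase, at B3LYP-D3(BJ)/def2-SVP. The calculation gives a 19.0 kcal/mol barrier in electronic energy above the reactant at its lowest located minimum at B3LYP-D3(BJ)/def2-SVP in the gas phase. Next, with a change of basis set, comes a 22.2 kcal/mol barrier in electronic energy above the reactant at its lowest located minimum at B3LYP-D3(BJ)/def2-TZVP//B3LYP-D3(BJ)/def2-SVP in the gas phase. Then, with a change of functional as well, comes a 25.9 kcal/mol barrier in electronic energy above the reactant at its lowest located minimum at ωB97X-D/def2-TZVP//B3LYP-D3(BJ)/def2-SVP in the gas phase.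

Now the two ends of the path. For the whole step, the starting value is a reaction energy of -39.1 kcal/mol in electronic energy between the separate, relaxed molecules of the two sides at B3LYP-D3(BJ)/def2-SVP in the gas phase. The change of basis set brings a reaction energy of -32.2 kcal/mol in electronic energy between the separate, relaxed molecules of the two sides at B3LYP-D3(BJ)/def2-TZVP//B3LYP-D3(BJ)/def2-SVP in the gas phase. The change of functional as well brings a reaction energy of -41.0 kcal/mol in electronic energy between the separate, relaxed molecules of the two sides at ωB97X-D/def2-TZVP//B3LYP-D3(BJ)/def2-SVP in the gas phase.

Back to the barrier, for the shifts against the geometry's own level, in the same order. Take the basis set alone: going from B3LYP-D3(BJ)/def2-SVP to B3LYP-D3(BJ)/def2-TZVP//B3LYP-D3(BJ)/def2-SVP, in electronic energy in the gas phase, raises the barrier, counted from the reactant at its lowest located minimum, by 3.2 kcal/mol. With basis set and functional both changed, going from B3LYP-D3(BJ)/def2-SVP to ωB97X-D/def2-TZVP//B3LYP-D3(BJ)/def2-SVP, in electronic energy in the gas phase, raises the barrier, counted from the reactant at its lowest located minimum, by 6.9 kcal/mol.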